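Start with what sits around the ring in `CC(=O)OC[C:1]1=[C:6](C)[CH2:8][S@@:9](=O)[O:7][CH2:2]1`. C1 carries the acetoxymethyl group, C6 carries a methyl group, and these two carbons share the ring double bond. C2 is a methylene next to C1 and bound to the ring oxygen O7. C8 is a methylene next to C6 and bound to the sulfinyl sulfur S9. O7 and S9 are bonded to each other, which closes a ring of six atoms.

The step as drawn is `CC(=O)OC[C:1]1=[C:6](C)[CH2:8][S@@:9](=O)[O:7][CH2:2]1>>CC(=O)OC[C:1]([C:6](C)=[CH2:8])=[CH2:2].O=[S:9]=[O:7]`. As drawn, from left to right, this step is a retro-hetero-Diels-Alder loss of sulfur dioxide from a sultine to a diene. Two bonds break, C8-S9 and C2-O7. C1-C2 and C8-C6 each rise to a double bond, C6-C1 drops to a single bond, and O7-S9 rises to a double bond.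

Anyone handling this ring wants to know how high the climb is and where the step ends. The forecaster reasoned that the two ring bonds due to break were weak. It reasoned that the leaving fragment would gain a strong sulfur-oxygen double bond. The forecaster concluded that both points should keep the barrier down. The forecaster argued that the step would lose two sigma bonds for only two new pi bonds. It concluded that the electronic balance should be uphill.

Now the energies. Unless something else is named, an energy here is an electronic energy at ωB97M-V/def2-TZVP on geometries from B3LYP-D3(BJ)/def2-SVP in the gas phase and a barrier is counted from the reactant at its lowest located minimum. For the climb to the saddle point, the calculation gives a 22.3 kcal/mol barrier above the reactant at its lowest located minimum, in electronic energy at ωB97M-V/def2-TZVP//B3LYP-D3(BJ)/def2-SVP in the gas phase. The blind forecast of 24.0 kcal/mol for the barrier in electronic energy above the reactant at its lowest located minimum at ωB97M-V/def2-TZVP//B3LYP-D3(BJ)/def2-SVP in the gas phase came out 1.7 kcal/mol too high, which counts as a hit.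

The same saddle point has a second start for its climb, the minimum where the path itself begins. The climb then comes to a 20.9 kcal/mol barrier above the minimum at the reactant end of the path, in electronic energy at ωB97M-V/def2-TZVP//B3LYP-D3(BJ)/def2-SVP in the gas phase.

Next, keep the geometries and change the method. With the saddle point and the minima on both sides kept as optimised at B3LYP-D3(BJ)/def2-SVP, the barrier in electronic energy above the reactant at its lowest located minimum in the gas phase comes to 19.9 kcal/mol at B3LYP-D3(BJ)/def2-SVP, 17.7 kcal/mol at B3LYP/6-31G(d), 22.9 kcal/mol at M06-2X/def2-TZVP, 25.1 kcal/mol at PBE0-D3(BJ)/def2-SVP and 22.3 kcal/mol at ωB97M-V/def2-TZVP. Three of those barriers can also be read as shifts. First, with B3LYP-D3(BJ)/def2-SVP as the reference, B3LYP/6-31G(d)//B3LYP-D3(BJ)/def2-SVP gives a barrier, counted from the reactant at its lowest located minimum, that is 2.2 kcal/mol lower, in electronic energy in the gas phase. Next, with B3LYP-D3(BJ)/def2-SVP as the reference, M06-2X/def2-TZVP//B3LYP-D3(BJ)/def2-SVP gives a barrier, counted from the reactant at its lowest located minimum, that is 3.0 kcal/mol higher, in electronic energy in the gas phase. Then, with B3LYP-D3(BJ)/def2-SVP as the reference, PBE0-D3(BJ)/def2-SVP//B3LYP-D3(BJ)/def2-SVP gives a barrier, counted from the reactant at its lowest located minimum, that is 5.2 kcal/mol higher, in electronic energy in the gas phase.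

That leaves where the step leads. The path ends with a reaction energy of 4.5 kcal/mol between the minima at the two ends of the path, in electronic energy at ωB97M-V/def2-TZVP//B3LYP-D3(BJ)/def2-SVP in the gas phase. The calculation also shows a reaction energy of 6.0 kcal/mol between the minima at the two ends of the path, in electronic energy at B3LYP-D3(BJ)/def2-SVP in the gas phase. Its last figure is a reaction energy of 9.8 kcal/mol between the separate, relaxed molecules of the two sides, in electronic energy at ωB97M-V/def2-TZVP//B3LYP-D3(BJ)/def2-SVP in the gas phase. The blind forecast of 5.0 kcal/mol for the reaction energy in electronic energy between the separate, relaxed molecules of the two sides at ωB97M-V/def2-TZVP//B3LYP-D3(BJ)/def2-SVP in the gas phase came out 4.8 kcal/mol too low.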